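`C[C@@]1(S(C)(=O)=O)C[C@H:7]2[C:3](=O)[O:4][C@@H:9]1[CH:5]=[CH:6]2`

Start with the atoms around the two bonds that must go. C9 carries the lactone oxygen O4, and its other neighbours are the alkene carbon C5 and the quaternary carbon with the methyl and methylsulfonyl groups. C7 carries the lactone carbonyl carbon C3, and its other neighbours are the alkene carbon C6 and a methylene group. Neither substituent on that quaternary carbon stands on a bond that breaks.

As drawn, the step runs `C[C@@]1(S(C)(=O)=O)C[C@H:7]2[C:3](=O)[O:4][C@@H:9]1[CH:5]=[CH:6]2>>O=[C:3]=[O:4].C[C@@]1(S(C)(=O)=O)C[CH:7]=[CH:6][CH:5]=[CH:9]1`. As drawn, from left to right, this step is a retro-Diels-Alder loss of carbon dioxide from the bicyclic adduct of a 2-pyrone and an alkene.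

C7-C3 and C9-O4 break in the same step. C6-C5 drops to a single bond, C7-C6 and C5-C9 each rise to a double bond, and O4-C3 rises to a double bond. What remains beside carbon dioxide is a six-membered ring with two carbon-carbon double bonds, and the methyl and methylsulfonyl groups stay on their carbon.

The forecaster reasoned that the delocalization of six electrons would keep the barrier down even with two sigma bonds breaking. It reasoned that carbon dioxide and a conjugated diene would be so stable a pair that the step should run strongly downhill in electronic energy.

For the numbers that come now, unless the sentence names something else, read every energy as electronic energy at ωB97M-V/def2-TZVP on geometries from B3LYP-D3(BJ)/def2-SVP in the gas phase and every barrier as measured from the reactant at its lowest located minimum. The step faces a barrier that comes to 39.0 kcal/mol in electronic energy above the reactant at its lowest located minimum at ωB97M-V/def2-TZVP//B3LYP-D3(BJ)/def2-SVP in the gas phase. The blind forecast of 32.0 kcal/mol for the barrier in electronic energy above the reactant at its lowest located minimum at ωB97M-V/def2-TZVP//B3LYP-D3(BJ)/def2-SVP in the gas phase was 7.0 kcal/mol too low.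

That count begins at the reactant's lowest minimum. The path itself starts from a minimum of its own. Counted from that point, the same saddle point presents a barrier that comes to 38.2 kcal/mol in electronic energy above the minimum at the reactant end of the path at ωB97M-V/def2-TZVP//B3LYP-D3(BJ)/def2-SVP in the gas phase.

Now keep the structures and change only the method behind the energy. On the geometries optimised at B3LYP-D3(BJ)/def2-SVP, the saddle point's and those of the minima on both sides, the barrier in electronic energy above the reactant at its lowest located minimum in the gas phase comes to 31.3 kcal/mol at B3LYP-D3(BJ)/def2-SVP, 31.0 kcal/mol at B3LYP-D3(BJ)/6-31G(d), 28.7 kcal/mol at B3LYP-D3(BJ)/def2-TZVP, 36.0 kcal/mol at ωB97X-D/6-311+G(d,p) and 39.0 kcal/mol at ωB97M-V/def2-TZVP. Three of these methods can be set, one pair at a time, against the method that made the geometries. For the first pair, going from B3LYP-D3(BJ)/def2-SVP to B3LYP-D3(BJ)/6-31G(d)//B3LYP-D3(BJ)/def2-SVP, in electronic energy in the gas phase, moves the barrier, counted from the reactant at its lowest located minimum, by 0.3 kcal/mol: the two values count as about the same. For the second pair, going from B3LYP-D3(BJ)/def2-SVP to B3LYP-D3(BJ)/def2-TZVP//B3LYP-D3(BJ)/def2-SVP, in electronic energy in the gas phase, lowers the barrier, counted from the reactant at its lowest located minimum, by 2.6 kcal/mol. For the third pair, going from B3LYP-D3(BJ)/def2-SVP to ωB97X-D/6-311+G(d,p)//B3LYP-D3(BJ)/def2-SVP, in electronic energy in the gas phase, raises the barrier, counted from the reactant at its lowest located minimum, by 4.7 kcal/mol.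

That leaves the question of where the step ends up. The step has a reaction energy that comes to -7.6 kcal/mol in electronic energy between the minima at the two ends of the path at ωB97M-V/def2-TZVP//B3LYP-D3(BJ)/def2-SVP in the gas phase. The same path also shows a reaction energy that comes to -11.8 kcal/mol in electronic energy between the minima at the two ends of the path at B3LYP-D3(BJ)/def2-SVP in the gas phase. The calculation adds a reaction energy that comes to -5.8 kcal/mol in electronic energy between the separate, relaxed molecules of the two sides at ωB97M-V/def2-TZVP//B3LYP-D3(BJ)/def2-SVP in the gas phase. The blind forecast of -20.0 kcal/mol for the reaction energy in electronic energy between the separate, relaxed molecules of the two sides at ωB97M-V/def2-TZVP//B3LYP-D3(BJ)/def2-SVP in the gas phase was 14.2 kcal/mol too low.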